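What can be read off the drawing before any energy is asked for? In `FC(F)(F)[C:7](=[CH2:1])[CH2:4][CH2:6][C:9](C(F)(F)F)=[CH2:5]` a trifluoromethyl group sits on C7 and another on C9. Each of these carbons carries a terminal methylene end, C1 on C7 and C5 on C9. The chain between them runs through C4 and C6. In this step C1-C5 forms and C4-C6 breaks. C1-C7 drops to a single bond and C7-C4 rises to a double bond. On the other side C9-C5 drops to a single bond and C6-C9 rises to a double bond. The reacting atoms form a ring of six atoms at the transition state, in a chair shape. The product `C=C(CCC(=C)C(F)(F)F)C(F)(F)F` is written exactly as the reactant is.

What would one say without a computer? The forecaster reasoned that the carbons bearing the trifluoromethyl groups would carry some radical-like character in the chair. It thought that a trifluoromethyl group should stabilise such a centre only weakly, so that the barrier should come out a little under that of the unsubstituted diene. The forecaster reasoned that product and reactant were the same molecule with permuted labels, so the step should be thermoneutral.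

Which barrier is meant has to be fixed before a value is quoted: what follows is electronic energy at ωB97M-V/def2-TZVP on geometries from B3LYP-D3(BJ)/def2-SVP in the gas phase wherever nothing else is named, with each barrier counted from the reactant at its lowest located minimum. For this saddle point the calculation gives a barrier of 33.6 kcal/mol in electronic energy above the reactant at its lowest located minimum at ωB97M-V/def2-TZVP//B3LYP-D3(BJ)/def2-SVP in the gas phase. The blind forecast of 32.0 kcal/mol for the barrier in electronic energy above the reactant at its lowest located minimum at ωB97M-V/def2-TZVP//B3LYP-D3(BJ)/def2-SVP in the gas phase came out 1.6 kcal/mol too low, which counts as a hit. On the balance between the two sides, the blind forecast of 0.0 kcal/mol for the reaction energy in electronic energy between the separate, relaxed molecules of the two sides at ωB97M-V/def2-TZVP//B3LYP-D3(BJ)/def2-SVP in the gas phase came out exactly right, which counts as a hit.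

What does the kind of energy do to this value? With zero-point energy the result is a barrier of 33.1 kcal/mol in electronic energy with zero-point energy above the reactant at its lowest located minimum at ωB97M-V/def2-TZVP//B3LYP-D3(BJ)/def2-SVP in the gas phase. The enthalpy of activation is the difference in enthalpy between saddle point and reactant, which holds the thermal energy of the motions on top of the zero-point energy. Here it appears as a barrier of 32.5 kcal/mol in enthalpy above the reactant at its lowest located minimum at ωB97M-V/def2-TZVP//B3LYP-D3(BJ)/def2-SVP in the gas phase. The next kind is a barrier of 34.5 kcal/mol in free energy (harmonic, 1 atm) above the reactant at its lowest located minimum at ωB97M-V/def2-TZVP//B3LYP-D3(BJ)/def2-SVP in the gas phase. Treating the low modes differently leaves a barrier of 33.9 kcal/mol in free energy (low modes after Grimme, 1 atm) above the reactant at its lowest located minimum at ωB97M-V/def2-TZVP//B3LYP-D3(BJ)/def2-SVP in the gas phase. With the other standard state one finds a barrier of 34.5 kcal/mol in free energy (harmonic, 1 M) above the reactant at its lowest located minimum at ωB97M-V/def2-TZVP//B3LYP-D3(BJ)/def2-SVP in the gas phase.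

What do other levels say of the same geometries? On the geometries optimised at B3LYP-D3(BJ)/def2-SVP, the saddle point's and those of the minima on both sides, the barrier in electronic energy above the reactant at its lowest located minimum in the gas phase comes to 28.8 kcal/mol at B3LYP-D3(BJ)/def2-SVP, 29.2 kcal/mol at B3LYP/6-31G(d), 32.0 kcal/mol at ωB97X-D/def2-SVP, 32.7 kcal/mol at ωB97X-D/def2-TZVP and 33.6 kcal/mol at ωB97M-V/def2-TZVP.

And a surrounding medium? For toluene, going from the gas phase to a conductor-like polarizable continuum model of toluene at B3LYP-D3(BJ)/def2-SVP, in electronic energy, moves the barrier, counted from the reactant at its lowest located minimum, by 0.4 kcal/mol, which counts as about the same, while going from the gas phase to the SMD (solvation model based on density) continuum model of toluene at B3LYP-D3(BJ)/def2-SVP, in electronic energy, lowers the barrier, counted from the reactant at its lowest located minimum, by 1.6 kcal/mol. For acetonitrile, going from the gas phase to a conductor-like polarizable continuum model of acetonitrile at B3LYP-D3(BJ)/def2-SVP, in electronic energy, moves the barrier, counted from the reactant at its lowest located minimum, by 0.7 kcal/mol, which counts as about the same, while going from the gas phase to the SMD (solvation model based on density) continuum model of acetonitrile at B3LYP-D3(BJ)/def2-SVP, in electronic energy, lowers the barrier, counted from the reactant at its lowest located minimum, by 2.1 kcal/mol.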